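Looking at `C/[CH:1]=[CH:9]/CC#N.Fc1cc(F)cc([C:3](=[O:7])[O:6][OH:8])c1>>C[C@@H:1]1[C@@H:9](CC#N)[O:8]1.Fc1cc(F)cc([C:3]([OH:7])=[O:6])c1`, the forecaster reasoned that the two fluorines on the ring would make O8 a better electrophile and lower the barrier. As drawn, from left to right, this step is an epoxidation of an alkene by a peracid (the Prilezhaev reaction). Partner A is `C/[CH:1]=[CH:9]/CC#N`, which bears C1 and C9, and partner B is `[O:7]=[C:3]([O:6][OH:8])c1cc(F)cc(F)c1`, which bears H8, C3, O6, O7 and O8.

In partner A, C1 carries the methyl group, C9 carries the cyanomethyl group, and the two carbons share the double bond. In partner B, O8 is the end oxygen of the peroxy group and holds H8, O6 ties it to C3, and O7 is the carbonyl oxygen on that same carbon. As drawn, C1-O8, C9-O8 and H8-O7 form, while O8-H8 and O8-O6 break. C1-C9 drops to a single bond, C3-O7 drops to a single bond, and O6-C3 rises to a double bond. One product is a three-membered ring holding one oxygen, and the other is the carboxylic acid with the same two fluorines. The cyano group and the ring fluorines stay as they are in the drawing.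

The forecaster expected the cyanomethyl group on C9 to make the double bond a somewhat poorer nucleophile than a simple dialkyl alkene. It reasoned that the methyl on C1 would donate toward the double bond. The forecaster judged that the fluorines and the cyanomethyl group would partly cancel, and it guessed a barrier from that balance. The forecaster expected the new bond from O8 to C1 to be still long at the transition state. It expected the proton transfer to trail, with H8 still on O8 and O8-H8 close to a normal hydroxyl length. The forecaster concluded that the transition state should be early, with the forming bonds still distant from their product values.

Start with the geometry around the oxygen that moves across. The optimised transition state has C1-O8 measuring 2.14 Å at the transition state. The forecast of 2.05 Å for C1-O8 was 0.09 Å too short, which counts as a hit. On the other carbon, C9-O8 at the transition state, 2.04 Å, is shorter than C1-O8, 2.14 Å.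

What about the proton? The path opens with O8-H8 measuring 0.99 Å at the reactant end of the path, and the transition state has O8-H8 measuring 1.01 Å at the transition state. The forecast of 1.01 Å for O8-H8 was exactly right, which counts as a hit. On the far side of H8, H8-O7 at the transition state, 1.60 Å, is longer than O8-H8, 1.01 Å.

And the peroxy link, the bond that has to give way? It starts with O8-O6 measuring 1.42 Å at the reactant end of the path, and the transition state has O8-O6 measuring 1.83 Å at the transition state.

How far has each bond come by the top of the climb? By bond order is meant the Wiberg bond order in the IAO basis, by charge the IAO charge, at B3LYP-D3(BJ)/def2-SVP. For the two carbons, C1-O8 stands at 29% of its change in bond order at the transition state, and C9-O8 stands at 34% of its change in bond order. Around the proton, H8-O7 stands at 15% of its change in bond order, and O8-H8 stands at 11% of its change in bond order. O8-O6 stands at 46% of its change in bond order. Across the whole step, the several forming and breaking bonds have made 27% of their change in bond order on average. The blind forecast that the transition state would be early holds: the transition state is early.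

As for the sequence, the path runs in one stage, and along the path H8-O7 and O8-H8 change together. Along the path O8-H8 lags behind O8-O6.

Charge passes between the two molecules. Partner A has given up 0.34 e of charge at the transition state, and partner B has taken up 0.34 e of charge at the transition state. At the oxygen that stays with the acid, the path opens with O6 with a charge of -0.15 e at the reactant end of the path, and the transition state has O6 with a charge of -0.34 e at the transition state. Turning to the frontier orbitals, the gap from the HOMO of partner B to the LUMO of partner A at B3LYP-D3(BJ)/def2-SVP, 7.3 eV, is larger than the gap from the HOMO of partner A to the LUMO of partner B at B3LYP-D3(BJ)/def2-SVP, 5.1 eV.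

Now the energy. Unless something else is named, barriers are counted from the complex of the two partners and given in electronic energy, in the gas phase, at ωB97M-V/def2-TZVP//B3LYP-D3(BJ)/def2-SVP. For the work of reshaping the two molecules, the electronic distortion energy of partner B at B3LYP-D3(BJ)/def2-SVP in the gas phase, 26.6 kcal/mol, is larger than that of partner A, 2.1 kcal/mol. The 2.1 kcal/mol of electronic energy to distort partner A, the 26.6 kcal/mol of electronic energy to distort partner B and the electronic interaction energy of -17.9 kcal/mol between them add up to the barrier of 10.8 kcal/mol in electronic energy above the separated molecules at B3LYP-D3(BJ)/def2-SVP in the gas phase. Over the whole step the calculation gives a reaction energy of -59.2 kcal/mol at ωB97M-V/def2-TZVP//B3LYP-D3(BJ)/def2-SVP in the gas phase, in electronic energy, between the minima at the two ends of the path. The step itself has a 25.7 kcal/mol barrier at ωB97M-V/def2-TZVP//B3LYP-D3(BJ)/def2-SVP in the gas phase, in electronic energy, above the complex of the two partners. The blind forecast of 15.0 kcal/mol for the barrier in electronic energy above the complex of the two partners at ωB97M-V/def2-TZVP//B3LYP-D3(BJ)/def2-SVP in the gas phase was 10.7 kcal/mol too low.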